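What barrier does the step `C[N:8]1[C:9](=O)[N:1]1[CH3:6]>>C[N:8]([N:1]=[C:9]=O)[CH3:6]` have at each of two kinds of calculation, where does it stand among the steps of its class, and what is to be allowed for on a next step of that class? A methyl group sits on each of the two ring nitrogens N1 and N8, the one on N1 being C6, and between them stands C9, the carbon of a carbonyl group. In this step a carbon-nitrogen bond forms, two carbon-nitrogen bonds break and a carbon-nitrogen single bond becomes a double bond; the steps of its class, steps that start from one molecule, taken from a public data set and computed anew, all share this pattern of bonds between the same elements. The class takes in which changing bonds share an atom and leaves out all else in a structure; in size the members go up to 10 non-hydrogen atoms. The reactant is a ring of three atoms, N1, N8 and C9, with N1 and N8 bonded to each other. The methyl carbon C6 changes its nitrogen: the C6-N1 bond breaks and the C6-N8 bond forms. The N8-C9 bond breaks and the ring opens. The N1-C9 bond rises to a double bond. At the saddle point the reacting atoms C6, N1, N8 and C9 form a ring of four atoms. The product is an open chain: N8 now bears two methyl groups and N1 none, and N1 and C9 belong to a new isocyanate group. Both barriers are electronic energies in the gas phase, counted from the minimum at the reactant end of the path, on geometries from B3LYP-D3(BJ)/def2-SVP. The barrier of this step: 74.6 kcal/mol at B3LYP/def2-SVP; 73.7 kcal/mol at B3LYP-D3(BJ)/def2-SVP; the move, -0.9 kcal/mol. Of its class 162 steps are computed alike: for them that move has a median of -0.7 kcal/mol, and eight of ten lie between -1.6 kcal/mol and +0.2 kcal/mol: this step lies inside that span. A median move of -0.7 kcal/mol is less than the scatter around it: the allowance counts for more than the median; what carries over to a next step computed alike is the barrier at B3LYP/def2-SVP plus the class's median, with an allowance of 0.9 kcal/mol, as an estimate of the barrier at B3LYP-D3(BJ)/def2-SVP: eight of ten or more of the counted steps lay inside. If nothing is added, this step's barrier at B3LYP/def2-SVP is 0.9 kcal/mol off the one at B3LYP-D3(BJ)/def2-SVP; adding the median gives 73.9 kcal/mol and leaves 0.2 kcal/mol: within the allowance. The 162 steps counted include this step.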